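What happens to the bonds in `C[Si](C)(C)[C:8]1=[CH:2][C@@H:9](C)[O:5]1>>C[Si](C)(C)[C:8](/[CH:2]=[CH:9]/C)=[O:5]`, and what barrier does the step have?

The step drawn here, read from left to right, is a four-electron ring opening of a 2H-oxete.

The O5-C9 bond breaks, O5-C8 rises to a double bond, C2-C9 rises to a double bond, and C8-C2 drops to a single bond. The reactant is a four-membered ring of O5, C8, C2 and C9. C8 carries the trimethylsilyl group and C2 one hydrogen. C9 is a stereocentre carrying a methyl group and one hydrogen. The product is an open chain with a carbonyl group at C8. Its C2-C9 double bond is drawn trans, with C8 and the methyl group on opposite sides. The stereocentre at C9 is gone in the product.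

A solvent model enters by single points alone, on the geometries optimised in the gas phase; barriers are told in electronic energy, at B3LYP-D3(BJ)/def2-SVP; every barrier is taken from the reactant at its lowest located minimum. This step has a barrier of 24.7 kcal/mol in the gas phase and one of 23.9 kcal/mol in a conductor-like polarizable continuum model of toluene: the change of medium shifts the barrier by -0.8 kcal/mol. Looking at all 318 counted steps of this class, the median shift of the barrier is -0.9 kcal/mol; eight of ten lie between -1.3 kcal/mol and -0.4 kcal/mol; this step, itself counted, lies within that span. Where a further step of this class comes in, the estimate of the barrier in the conductor-like model of toluene is the value in the gas phase less 0.9 kcal/mol, the margin being 0.5 kcal/mol, the span's greatest distance from the median; no error of a continuum model is in that margin, only the spread of the shift; with 0.5 kcal/mol of margin on 0.9 kcal/mol, eight cases of ten share the sign of the shift, while its size runs from -1.3 kcal/mol to -0.4 kcal/mol. Worked through for this step, 24.7 kcal/mol less 0.9 kcal/mol equals 23.8 kcal/mol; in the conductor-like model of toluene the calculation finds 23.9 kcal/mol, a distance of 0.1 kcal/mol, inside the margin; without the 0.9 kcal/mol of the rule the gap is 0.8 kcal/mol.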